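When two open-chain partners join in this step, how far has each new bond come at the transition state, and how high is the climb to it? The step is drawn as `CC[C:6]#[N+:9][N-:4]C.C[C@H](CC#N)[CH:1]=[O:3]>>CC[C:6]1=[N:9][N:4](C)[C@@H:1]([C@H](C)CC#N)[O:3]1`. The step drawn here, read from left to right, is a 1,3-dipolar cycloaddition of a nitrile imine to a carbonyl group. Partner A is `CC[C:6]#[N+:9][N-:4]C`, which bears N4, C6 and N9, and partner B is `C[C@@H]([CH:1]=[O:3])CC#N`, which bears C1 and O3.

Partner A carries an ethyl group on C6 and a methyl group on N4, with a formal positive charge on N9 and a formal negative charge on N4. In partner B, C1 is the carbonyl carbon: it bears one hydrogen, O3 and a carbon that holds a methyl group and a methylene linked to the cyano group. Two bonds form, C6-O3 and N4-C1, each joining an atom of partner A to an atom of partner B. O3-C1 drops to a single bond, and C6-N9, drawn triple on the left, is drawn double on the right. The product holds a five-membered ring.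

How long are the two new contacts on the way to that ring? The optimised structure has lengths of 2.23 Å for C6-O3 and 2.02 Å for N4-C1 at the transition state. How far has each bond come in electronic terms? The charges are IAO charges and the bond orders are of Wiberg's kind, in the IAO basis, at B3LYP-D3(BJ)/def2-SVP. The same structure has a C6-O3 bond order of 0.19 at the transition state and an N4-C1 bond order of 0.40. C6-O3 has covered 18% of the way to its product bond order, and N4-C1 has covered 37% of the way to its product bond order. At the transition state, C6-O3 is less advanced than N4-C1. Among the bonds present in the partners, the calculation has a C6-N9 bond order of 2.21 at the transition state, an O3-C1 bond order of 1.56 and an N9-N4 bond order of 1.30. The two forming bonds have made 28% of their change in bond order on average, and the transition state is early. The path has a single stage.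

Which partner gives electrons as the two meet? Partner A has given up 0.26 e of charge at the transition state, and partner B has taken up 0.26 e of charge at the transition state. Which pair of frontier orbitals lies closer? Unless something else is named, an energy here is an electronic energy with zero-point energy at ωB97X-D/def2-SVP on geometries from B3LYP-D3(BJ)/def2-SVP in the gas phase and a barrier is counted from the complex of the two partners. For the orbitals, the gap from the HOMO of partner B to the LUMO of partner A at B3LYP-D3(BJ)/def2-SVP, 7.3 eV, is larger than the gap from the HOMO of partner A to the LUMO of partner B at B3LYP-D3(BJ)/def2-SVP, 4.4 eV.

What does it cost to bend each partner into shape? The electronic distortion energy of partner A at B3LYP-D3(BJ)/def2-SVP in the gas phase, 15.5 kcal/mol, is larger than that of partner B, 10.0 kcal/mol. Set beside these costs is an electronic interaction energy of -31.5 kcal/mol between the two distorted partners at the transition state at B3LYP-D3(BJ)/def2-SVP in the gas phase.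

How high is the step, then? The calculation arrives at a barrier of 6.5 kcal/mol at ωB97X-D/def2-SVP//B3LYP-D3(BJ)/def2-SVP in the gas phase, in electronic energy with zero-point energy, above the complex of the two partners. And where does it end? The path closes with a reaction energy of -50.7 kcal/mol at ωB97X-D/def2-SVP//B3LYP-D3(BJ)/def2-SVP in the gas phase, in electronic energy with zero-point energy, between the minima at the two ends of the path.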